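On the bench sheet this step is drawn as `O=c1o[cH:8][cH:3][cH:4][cH:6]1.CC(=O)O[CH:1]=[C:9](C)C>>CC(=O)O[C@H:1]1[C@H:6]2C(=O)O[C@H:8]([CH:3]=[CH:4]2)[C:9]1(C)C`, and I start with what sits on or next to the reacting atoms. The step drawn here, read from left to right, is a Diels-Alder reaction of a 2-pyrone with an alkene. The pyrone is a six-membered lactone ring. C6 stands next to the carbonyl carbon of the lactone and C8 stands next to the ring oxygen, and each of them carries one hydrogen. C3 and C4 lie between those two ends, again with one hydrogen each. The double bonds of the diene are drawn as C3-C8 and C6-C4, joined through the single bond C4-C3. The alkene has two different ends. C1 carries an acetoxy group, attached through its oxygen, and one hydrogen, while C9 carries two methyl groups and no hydrogen. Two bonds form: C6-C1 forms, joining the carbon beside the carbonyl to the acetoxy carbon, and C8-C9 forms, joining the carbon beside the ring oxygen to the dimethyl carbon. C1-C9 drops to a single bond. C6-C4 drops to a single bond, C3-C8 drops to a single bond, and C4-C3 rises to a double bond. The product has a new six-membered carbon ring, C1, C6, C4, C3, C8 and C9, bridged from C6 to C8 by the lactone unit, with C9 now a quaternary carbon.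
Barriers from the separated molecules, in electronic energy, in the gas phase, on geometries optimised at B3LYP-D3(BJ)/def2-SVP. +4.6 kcal/mol: by so much this step's barrier moves from B3LYP-D3(BJ)/def2-SVP, 15.3 kcal/mol, to ωB97M-V/def2-TZVP, 19.9 kcal/mol. Eight of ten of the 180 steps of its class computed alike show a move between +3.9 kcal/mol and +6.2 kcal/mol, with a median of +4.7 kcal/mol: this step lies inside that span. What carries over to a next step computed alike is the barrier at B3LYP-D3(BJ)/def2-SVP plus the class's median, with an allowance of 1.5 kcal/mol, as an estimate of the barrier at ωB97M-V/def2-TZVP: eight of ten or more of the counted steps lay inside. If nothing is added, this step's barrier at B3LYP-D3(BJ)/def2-SVP is 4.6 kcal/mol off the one at ωB97M-V/def2-TZVP; with the median added the sum reads 20.0 kcal/mol and misses by 0.1 kcal/mol: within the allowance. The 180 steps counted include this step.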